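Start with `[H]/N=N\[CH:4]=[CH:1]\[CH:3](O)[CH:9]=O`. C3 carries a hydroxyl group and the aldehyde carbon C9. Next to C3 comes the alkene carbon C1, which is double-bonded to C4, and C4 bears the diazene group. In `[H]/N=N\[CH:4]([CH:9]=O)/[CH:1]=[CH:3]\O` the aldehyde group has moved along this three-carbon chain. The bond C3-C9 breaks and the bond C9-C4 forms. The double bond moves the other way: C4-C1 drops to a single bond and C3-C1 rises to a double bond. The hydroxyl group stays on C3 and now stands on an alkene carbon, while C4 holds both the diazene and the aldehyde group.

At the saddle point the reacting atoms C9, C3, C1 and C4 form a ring of four atoms. The saddle point and the minima on both sides of it were optimised at B3LYP-D3(BJ)/def2-SVP; every other level named below is a single point on those geometries.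

A synthetic chemist who meets a barrier in a paper wants to know what stands behind the figure. How high is the climb for this migration of the aldehyde group? What does each of the other levels make of it? And what is the energy balance between the two ends of the path?

A word on bookkeeping comes before any figure: unless something else is named, an energy here is an electronic energy at B3LYP-D3(BJ)/def2-SVP in the gas phase, and a barrier is counted from the minimum at the reactant end of the path.

For the climb itself, the barrier in electronic energy above the minimum at the reactant end of the path in the gas phase, always with the saddle point and the minima on both sides as optimised at B3LYP-D3(BJ)/def2-SVP, comes to 50.9 kcal/mol at B3LYP-D3(BJ)/def2-SVP, 52.0 kcal/mol at B3LYP/def2-SVP, 55.6 kcal/mol at M06-2X/def2-TZVP and 58.3 kcal/mol at ωB97M-V/def2-TZVP.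

Now the balance between starting material and product. The geometry's own level has a -1.1 kcal/mol reaction energy in electronic energy between the minima at the two ends of the path at B3LYP-D3(BJ)/def2-SVP in the gas phase. With the dispersion term left out, the result is a 0.2 kcal/mol reaction energy in electronic energy between the minima at the two ends of the path at B3LYP/def2-SVP//B3LYP-D3(BJ)/def2-SVP in the gas phase. Next comes a 0.0 kcal/mol reaction energy in electronic energy between the minima at the two ends of the path at M06-2X/def2-TZVP//B3LYP-D3(BJ)/def2-SVP in the gas phase. The remaining single points give a -0.5 kcal/mol reaction energy in electronic energy between the minima at the two ends of the path at ωB97M-V/def2-TZVP//B3LYP-D3(BJ)/def2-SVP in the gas phase.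

That leaves the shifts of the barrier against the geometry's own level. As for the dispersion term, at B3LYP-D3(BJ)/def2-SVP, in electronic energy, the D3(BJ) dispersion term lowers the barrier, counted from the minimum at the reactant end of the path, by 1.1 kcal/mol. Going from B3LYP-D3(BJ)/def2-SVP to M06-2X/def2-TZVP//B3LYP-D3(BJ)/def2-SVP, in electronic energy in the gas phase, raises the barrier, counted from the minimum at the reactant end of the path, by 4.7 kcal/mol. Going from B3LYP-D3(BJ)/def2-SVP to ωB97M-V/def2-TZVP//B3LYP-D3(BJ)/def2-SVP, in electronic energy in the gas phase, raises the barrier, counted from the minimum at the reactant end of the path, by 7.4 kcal/mol.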